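Which bonds have to be made and changed in `[CH:6]#[N+:5][NH-:7].C[C:9](C)=[CH:4]C#N>>C[C:9]1(C)[CH:6]=[N:5][NH:7][C@@H:4]1C#N`, and what barrier does this step have in two kinds of calculation? As drawn, from left to right, this step is a 1,3-dipolar cycloaddition of a nitrile imine to an alkene.

Two bonds have to be made, C6-C9 and N7-C4. C6-N5 drops from a triple to a double bond, and C9-C4 drops from a double to a single bond. N5-N7 is drawn as a single bond on both sides of the arrow.

The nitrile imine `[CH:6]#[N+:5][NH-:7]` is a chain of three heavy atoms, C6, N5 and N7. C6 carries one hydrogen and is joined to N5 by the triple bond. N5 carries no hydrogen and bears a formal positive charge. N7 carries one hydrogen and a formal negative charge. The chain has no other substituent. The alkene `C[C:9](C)=[CH:4]C#N` has its double bond between C9 and C4. C9 bears two methyl groups, and C4 bears one hydrogen and a cyano group. The carbon end of the chain, C6, pairs with the dimethyl carbon C9, and the nitrogen end, N7, pairs with the cyano-bearing carbon C4. The triple bond of the cyano group stands unchanged on both sides of the arrow.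

At the saddle point the reacting atoms form a ring of five atoms.

The product `C[C:9]1(C)[CH:6]=[N:5][NH:7][C@@H:4]1C#N` holds a new ring of five atoms, closed by the two new bonds and free of formal charges. In it C6 bears its hydrogen and a double bond to N5, C9 bears its two methyl groups between C6 and C4, and N7 bears its hydrogen and a bond to C4. C4 bears its hydrogen and the cyano group and is drawn as a stereocentre.

Counted from the separated molecules: electronic energies, gas phase, geometries from B3LYP-D3(BJ)/def2-SVP throughout. At B3LYP/def2-SVP this step's barrier is 12.2 kcal/mol, at B3LYP-D3(BJ)/def2-SVP 5.1 kcal/mol: a move by -7.1 kcal/mol. For that change the class's median is -6.6 kcal/mol over 173 steps computed alike; eight of ten lie between -7.9 kcal/mol and -5.7 kcal/mol; this step lies inside that span. The barrier at B3LYP/def2-SVP with the class's median added came within 1.3 kcal/mol of the barrier at B3LYP-D3(BJ)/def2-SVP in eight of ten or more of these steps: allow for as much on a next step of the class. Tried on this step: 5.6 kcal/mol expected, 5.1 kcal/mol found at B3LYP-D3(BJ)/def2-SVP: off by 0.5 kcal/mol, inside the allowance.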